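Study note on one step: `Fc1ccc([C:8]#[N+:1][CH2-:4])cc1.C1CC1[C:9]#[CH:7]>>Fc1ccc([C:8]2=[N:1][CH2:4][CH:7]=[C:9]2C2CC2)cc1`.

On seeing the structures the forecaster thought C4 would be the most nucleophilic atom of the pair, probably mistakenly, since in a nitrile ylide like this one the nucleophilic end is usually the nitrile carbon, C8. As drawn, from left to right, this step is a 1,3-dipolar cycloaddition of a nitrile ylide to an alkyne. Partner A is `[CH2-:4][N+:1]#[C:8]c1ccc(F)cc1`, which bears N1, C4 and C8, and partner B is `[CH:7]#[C:9]C1CC1`, which bears C7 and C9.

Reading the drawing first. C4 is the methylene end with the formal negative charge, N1 carries the formal positive charge, and C8 bears the fluorophenyl group. In partner B, C7 is the terminal carbon with its hydrogen, and C9 bears the cyclopropyl ring. Two bonds form: C8-C9 and C4-C7. The product holds a new five-membered ring with one nitrogen in it. In that ring C8 is doubly bonded to N1, and C7 is doubly bonded to C9.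

Back to the forecast, starting with the barrier. The forecaster judged the alkyne a plain hydrocarbon with a mildly donating cyclopropyl group. The pairing should then not be strongly polarized, and the barrier should not be tiny. The fluorophenyl group on C8 should delocalize charge in the dipole and should raise the barrier a little. The forecaster also reasoned that joining two molecules loses much entropy, and that the free-energy barrier should stand above the electronic one.

Then the geometry. C7 should be the least hindered carbon of the alkyne and its best acceptor. The forecaster expected C4-C7 to be the shorter forming bond at the transition state because of that pairing with C4. C8-C9 was expected to be appreciably longer because the aryl group on C8 and the cyclopropyl ring on C9 would stand in each other's way. A reactive dipole and an exothermic ring closure should give an early transition state with both forming bonds still long.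

Now the calculation. Unless the sentence names something else, read every energy as free energy (harmonic, 1 M) at ωB97M-V/def2-TZVP on geometries from B3LYP-D3(BJ)/def2-SVP in the gas phase and every barrier as measured from the separated molecules.

Frontier orbitals to begin with. Partner A has the HOMO of partner A at -5.5 eV at B3LYP-D3(BJ)/def2-SVP and the LUMO of partner A at -1.6 eV at B3LYP-D3(BJ)/def2-SVP. Partner B has the HOMO of partner B at -6.8 eV at B3LYP-D3(BJ)/def2-SVP and the LUMO of partner B at 0.9 eV at B3LYP-D3(BJ)/def2-SVP. The gap from the HOMO of partner A to the LUMO of partner B at B3LYP-D3(BJ)/def2-SVP, 6.4 eV, is larger than the gap from the HOMO of partner B to the LUMO of partner A at B3LYP-D3(BJ)/def2-SVP, 5.3 eV.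

What does the path look like? The path runs in one stage, and the saddle point has a single imaginary frequency of 356i cm-1.

How high is the climb? The calculation arrives at a barrier that comes to 19.6 kcal/mol above the separated molecules, in free energy (harmonic, 1 M) at ωB97M-V/def2-TZVP//B3LYP-D3(BJ)/def2-SVP in the gas phase. The blind forecast of 22.0 kcal/mol for the barrier in free energy (harmonic, 1 M) above the separated molecules at ωB97M-V/def2-TZVP//B3LYP-D3(BJ)/def2-SVP in the gas phase turned out 2.4 kcal/mol too high. Across the whole step there is a -77.1 kcal/mol reaction energy between the separate, relaxed molecules of the two sides, in free energy (harmonic, 1 M) at ωB97M-V/def2-TZVP//B3LYP-D3(BJ)/def2-SVP in the gas phase.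

And the forming bonds at the saddle point? The optimised structure has a C8-C9 distance of 2.48 Å at the transition state. The forecast of 2.75 Å for C8-C9 turned out 0.27 Å too long. The second forming bond stands at a C4-C7 distance of 2.45 Å. The forecast of 2.25 Å for C4-C7 turned out 0.20 Å too short. The finished ring has a C8-C9 distance of 1.50 Å at the product end of the path and a C4-C7 distance of 1.50 Å.

Next, electrons. Bond orders are Wiberg bond orders in the IAO basis and charges are IAO charges, at B3LYP-D3(BJ)/def2-SVP. For the methylene end the calculation has C4 with a charge of -0.28 e at the reactant end of the path and C4 with a charge of -0.23 e at the transition state. For the aryl-bearing end it has C8 with a charge of -0.09 e at the reactant end of the path and C8 with a charge of 0.01 e at the transition state. Between the molecules, partner A has given up 0.10 e of charge at the transition state, and partner B has taken up 0.10 e of charge at the transition state.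

How far have the bonds come at the transition state? The new bonds carry a bond order of 0.19 for C8-C9 at the transition state and a bond order of 0.22 for C4-C7. The alkyne bond and the bond from the methylene end to nitrogen stand at a bond order of 2.62 for C9-C7 and a bond order of 1.47 for C4-N1. C8-C9 stands at 18% of its change in bond order, and C4-C7 stands at 21% of its change in bond order. The two forming bonds have made 20% of their change in bond order on average. The blind forecast that the transition state would be early holds: the saddle point is early.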